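The question is what the barrier of the step `COC(=O)C[C:8](=[CH2:7])[CH2:1][O:6][C:3](C)=[S:9]>>COC(=O)C[C:8]([CH2:7][S:9][C:3](C)=[O:6])=[CH2:1]` amounts to, and how its value depends on the kind of energy quoted.

The bond S9-C7 has to form and the bond O6-C1 has to break. In the same step C3-O6 rises to a double bond and S9-C3 drops to a single bond, while C1-C8 rises to a double bond and C8-C7 drops to a single bond. The step drawn here, read from left to right, is a [3,3] rearrangement of an O-allylic thiono compound to the S-allylic thiolo compound, drawn as one step. The atoms C1, O6, C3, S9, C7 and C8 make up the ring of six atoms at the transition state, and its shape is a chair. The chain bearing the ester group stays on C8 throughout.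

How high does the saddle point stand above the reactant? Does that height change from one kind of energy to the next? Where does the step end, relative to its start?

Here the level is ωB97M-V/def2-TZVP//B3LYP-D3(BJ)/def2-SVP in the gas phase, energies are told in electronic energy and a barrier is measured from the reactant at its lowest located minimum, save where something else is named. Starting from the bare electronic energy, the step has a barrier of 33.8 kcal/mol in electronic energy above the reactant at its lowest located minimum at ωB97M-V/def2-TZVP//B3LYP-D3(BJ)/def2-SVP in the gas phase. One rung on, the step shows a barrier of 32.0 kcal/mol in electronic energy with zero-point energy above the reactant at its lowest located minimum at ωB97M-V/def2-TZVP//B3LYP-D3(BJ)/def2-SVP in the gas phase. Seen as a shift, the barrier, counted from the reactant at its lowest located minimum, falls by 1.8 kcal/mol when electronic energy with zero-point energy takes the place of electronic energy at B3LYP-D3(BJ)/def2-SVP in the gas phase. Enthalpy comes next, with a barrier of 31.9 kcal/mol in enthalpy above the reactant at its lowest located minimum at ωB97M-V/def2-TZVP//B3LYP-D3(BJ)/def2-SVP in the gas phase. Taken as a shift, the barrier, counted from the reactant at its lowest located minimum, falls by 1.9 kcal/mol when enthalpy takes the place of electronic energy at B3LYP-D3(BJ)/def2-SVP in the gas phase.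

The free energy of activation is the difference in Gibbs energy between the transition state and the reactant at a given temperature and standard state. For that quantity the calculation returns a barrier of 32.0 kcal/mol in free energy (harmonic, 1 atm) above the reactant at its lowest located minimum at ωB97M-V/def2-TZVP//B3LYP-D3(BJ)/def2-SVP in the gas phase. Counted as a shift, the barrier, counted from the reactant at its lowest located minimum, falls by 1.8 kcal/mol when free energy (harmonic, 1 atm) takes the place of electronic energy at B3LYP-D3(BJ)/def2-SVP in the gas phase. The treatment of low modes is the next thing to vary, and the step then has a barrier of 32.0 kcal/mol in free energy (low modes after Grimme, 1 atm) above the reactant at its lowest located minimum at ωB97M-V/def2-TZVP//B3LYP-D3(BJ)/def2-SVP in the gas phase. The standard state is the other thing to vary, and here the step has a barrier of 32.0 kcal/mol in free energy (harmonic, 1 M) above the reactant at its lowest located minimum at ωB97M-V/def2-TZVP//B3LYP-D3(BJ)/def2-SVP in the gas phase. With both of these changed, the step has a barrier of 32.0 kcal/mol in free energy (low modes after Grimme, 1 M) above the reactant at its lowest located minimum at ωB97M-V/def2-TZVP//B3LYP-D3(BJ)/def2-SVP in the gas phase.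

The reaction energy is the remaining question. The step ends with a -10.3 kcal/mol reaction energy in electronic energy between the minima at the two ends of the path at B3LYP-D3(BJ)/def2-SVP in the gas phase. The step has a -11.4 kcal/mol reaction energy in electronic energy between the minima at the two ends of the path at ωB97M-V/def2-TZVP//B3LYP-D3(BJ)/def2-SVP in the gas phase.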